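How far does the barrier of `C[NH:7][CH:6](C#N)C#N>>C[NH2+:7][C-:6](C#N)C#N` move between two kinds of calculation, and what should I allow for on a next step of the same kind?

Start with the two bonds at stake: N7-H6 has to be made and C6-H6 has to be broken. In this step a hydrogen-nitrogen bond forms and a carbon-hydrogen bond breaks; the steps of its class, steps that start from one molecule, taken from two public data sets and computed anew, all share this pattern of bonds between the same elements. The class takes in which changing bonds share an atom and leaves out all else in a structure; in size the members go up to 9 non-hydrogen atoms.

Now look at the molecule itself. The reactant, `C[NH:7][CH:6](C#N)C#N`, is a neutral secondary amine. Its nitrogen, N7, carries a methyl group, one hydrogen of its own and the carbon C6. C6 has four neighbours: N7, H6 and two cyano groups, each joined to C6 through its carbon. H6 is the atom shared by the two changing bonds, and its two partners, C6 and N7, are directly bonded to each other. No other molecule appears in the drawing, and H6 passes from C6 to N7 within the one molecule. In the product, `C[NH2+:7][C-:6](C#N)C#N`, N7 bears two hydrogens and a formal positive charge, while C6 has three neighbours and a formal negative charge, with the two charges on adjacent atoms.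

Both barriers are electronic energies in the gas phase, counted from the minimum at the reactant end of the path, on geometries from B3LYP-D3(BJ)/def2-SVP. +3.7 kcal/mol: by so much this step's barrier moves from B3LYP-D3(BJ)/def2-SVP, 55.8 kcal/mol, to ωB97M-V/def2-TZVP, 59.5 kcal/mol. The class's own record, 223 steps computed alike: a median move of -0.8 kcal/mol, eight of ten from -2.2 kcal/mol to +1.9 kcal/mol: this step lies over the upper end of that span. The class moves by -0.8 kcal/mol in the median, by less than its allowance; on a single step the median may help or not; for a next step computed alike expect the barrier at ωB97M-V/def2-TZVP within 2.7 kcal/mol of its barrier at B3LYP-D3(BJ)/def2-SVP plus the class's median: it held in eight of ten or more of these steps. This step's own barriers, 55.8 kcal/mol at B3LYP-D3(BJ)/def2-SVP and 59.5 kcal/mol at ωB97M-V/def2-TZVP, differ by 3.7 kcal/mol; the sum with the median, 55.0 kcal/mol, is 4.5 kcal/mol off, outside the allowance; here the barrier at B3LYP-D3(BJ)/def2-SVP taken as it is lies nearer than the sum. This step is one of the 223 steps counted.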